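A: Here is the step, with the bonds that form and break to follow: `[CoH:1]<-1(<-[C-]#[O+])(<-[C-]#[O+])(<-[CH:5](=[CH2:3]1)CCCCCCCC#CC#C/C=C\C(C)=O)<-[C-:4]#[O+]>>[Co:1]([C@H:5](CCCCCCCC#CC#C/C=C\C(C)=O)[CH3:3])(<-[C-]#[O+])(<-[C-]#[O+])<-[C-:4]#[O+]`. C3-H1 forms, and Co1-H1 and Co1-C3 pass into an agostic contact.

B: What happens here is a hydride shift from cobalt to the end carbon of a bound alkene.

A: What sits on the metal at the start?

B: The ligands of Co1 at the start include three carbon monoxide ligands. Co1 also carries H1 and holds the alkene C5-C3 side-on. C3 is the end carbon of that alkene, and C5 bears the chain, which ends in an unsaturated methyl ketone behind a diyne. At the start the alkene is already lined up with the bond from Co1 to H1.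

A: In the end form of the drawing, C5 is bonded to Co1 as an alkyl carbon, and C3 has become a methyl group. Both geometries and energies were computed with the neural network potential OrbMol v2; OrbMol v2 aims to copy ωB97M-V/def2-TZVPD, and a small network taught at this level on similar steps corrected energies and geometries alike.

B: The complex was computed as a singlet at all three points.

A: The forecaster was given the drawing, the kind of step, the method and a note on the starting form, and no number. The forecaster judged that the carbon monoxide ligands left the metal electron-poor, with the hydride loosely held and the bound alkene polarised. It reasoned that little reorganisation was needed before H1 slid onto C3, an open terminal carbon, and that the remote chain played almost no part. It expected a low barrier, kept above zero only by C5, which had to crowd towards the metal. The forecaster expected a tight saddle point, with H1 bridging Co1 and C3, the bond to cobalt stretched only a little and the new bond to carbon still long. It judged the product an unsaturated alkyl with an open site, which a beta hydrogen could partly fill by agostic donation. It expected a mildly downhill step, with the new carbon-hydrogen bond paying for the lost hold of the alkene.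

B: What did the calculation find for the energies?

A: Energies are gas-phase electronic energy, measured from the starting minimum. This step has a 1.6 kcal/mol barrier. A single starting conformer stands behind the barrier.

B: On the barrier the forecaster gave 7.0 kcal/mol, which is 5.4 kcal/mol too high. Counted from the start, the final form is 7.0 kcal/mol lower, and the guess of -4.0 kcal/mol for end minus start proved 3.0 kcal/mol too high. The profile also gives 8.6 kcal/mol for the reverse step. In one direction, forward or back, the barrier lies near the error of the method. Zero-point energy is not part of the electronic energies, and a hydrogen moves in this step.

A: What about the moving hydrogen?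

B: C3-H1 is 1.64 Å at the top and 1.17 Å at the finish. On C3-H1 at the saddle point the forecaster offered 1.60 Å, which is 0.04 Å too short. At the outset Co1-H1 is 1.48 Å, at the top 1.49 Å, at the finish 1.75 Å. The guess of 1.55 Å for Co1-H1 in the transition state proved 0.06 Å too long. The angle Co1-H1-C3 is 85° at the top.

A: And the atoms around it?

B: Co1-C3 passes from 2.21 Å at the outset to 2.12 Å at the top and to 2.20 Å at the finish. Co1-C5 is 2.09 Å at the top and 1.97 Å at the finish. C5-C3 runs from 1.36 Å at the outset to 1.40 Å at the top and to 1.50 Å at the finish. At the top the angle C5-Co1-H1 comes to 89°. Co1-C4 is 1.79 Å at the outset, 1.77 Å at the top and 1.77 Å at the finish.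

A: What becomes of the ligands around Co1 at the finish?

B: At the start C4 stands opposite H1 on Co1, and at the end it stands beside H1. The drawing omits it, but at the end H1 and C3 are still held by Co1, an agostic contact.

A: Where does the study stop?

B: One arrangement of the ligands was computed. No other reactive group of the molecule was tested. Only this step of the cycle was calculated. The calculation did not choose which carbon ends on cobalt; the drawing set it.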